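`CO[C:8](C)=[C:7]=O.C[CH:3]=[O:2]>>CO[C@@:8]1(C)[C:7](=O)[O:2][C@@H:3]1C`

`CC(C)[C:8](C)=[C:7]=O.C[CH:3]=[O:2]>>CC(C)[C@@:8]1(C)[C:7](=O)[O:2][C@@H:3]1C`

The pair shown is made of two reactions of a single class: from left to right as drawn, a [2+2] cycloaddition of a ketene with a carbonyl compound to a beta-lactone each time.

One swap separates the two structures: the methoxy member has a methoxy group on C8 where the isopropyl member has an isopropyl group. The methoxy member joins its group to C8 through the oxygen, the isopropyl member through the central carbon of the group. Now the two ends, for both reactions at once. On the left stand two molecules: the ketene, with C8 double-bonded to C7 and C7 double-bonded to its oxygen, and the aldehyde, with C3 double-bonded to O2. On the right stands one molecule, a beta-lactone with a four-membered ring. The ring is made of C8, C7, O2 and C3. Two new bonds are there on the right: C8-C3 forms and C7-O2 forms. C8-C7 drops to a single bond, and C3-O2 drops to a single bond. Keep straight where the changed group is: on C8 on each side, so directly on an atom whose bonds change. On the left that atom is the ketene carbon attached to C7; on the right it is a ring carbon attached to C7 and C3.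

One definition serves both members: right-hand side less left-hand side, taken between the separate, relaxed molecules of the two sides; at neither level is a structure relaxed again: reactants and products stand as optimised at B3LYP-D3(BJ)/def2-SVP; the reaction energies compared are electronic ones, for the gas phase; reaction energies are ranked with their signs, the more negative being the lower, and not ranked at 1.0 kcal/mol or less apart.

At B3LYP-D3(BJ)/def2-SVP, -41.8 kcal/mol is computed as the reaction energy of the methoxy member, -34.8 kcal/mol as that of the isopropyl member, so that the methoxy member lies 7.0 kcal/mol lower.

The reaction energies at B3LYP-D3(BJ)/def2-TZVP are -35.5 kcal/mol (the methoxy member) and -28.0 kcal/mol (the isopropyl member); the methoxy member's reaction energy is the lower of the two, by 7.5 kcal/mol.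

The isopropyl member's reaction energy less the methoxy member's equals the energy of an exchange on paper, in which the isopropyl member's reaction runs forwards and the methoxy member's backwards.

Between B3LYP-D3(BJ)/def2-SVP and B3LYP-D3(BJ)/def2-TZVP the shifts in reaction energy are +6.3 kcal/mol for the methoxy member, +6.8 kcal/mol for the isopropyl member; the difference was +7.0 kcal/mol and becomes +7.5 kcal/mol: a change of 0.5 kcal/mol.

Within the class (461 counted pairs from 357 reactions), a pair's difference changes by a median of 0.4 kcal/mol, against 6.2 kcal/mol for a reaction energy alone, both as sizes; in eight pairs out of ten the change is 1.1 kcal/mol or less; a lower member is named at B3LYP-D3(BJ)/def2-SVP in 393 pairs; at B3LYP-D3(BJ)/def2-TZVP that member stays lower in 382, gives way in none, and the call is too close in 11; that count includes this pair.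

If the pair is a new one of this class, estimate the difference at B3LYP-D3(BJ)/def2-TZVP by the one at B3LYP-D3(BJ)/def2-SVP; eight times out of ten the two lie within 1.1 kcal/mol; of the 393 ranked pairs the ranking survives in 382; for a single reaction energy the median shift is 6.2 kcal/mol, two times the difference's 0.4 kcal/mol or more; the counts compare one setting with the other and give no verdict on either level.

This pair: a change of 0.5 kcal/mol in the difference, within the 1.1 kcal/mol that covers eight pairs in ten; the methoxy member stays the lower member, at B3LYP-D3(BJ)/def2-SVP and at B3LYP-D3(BJ)/def2-TZVP.

How often such an estimate holds was counted on some computed cases of the class; for further cases it may hold less often.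

The reaction energies are better taken from ωB97M-V/def2-TZVP, which on the same geometries gives -43.3 kcal/mol for the methoxy member and -35.8 kcal/mol for the isopropyl member.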